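Student: What happens in this step, `C[CH:2]=[N+:8]=[N-:7].COC[C:5]#[N:4]>>COC[C:5]1=[N:4][N:7]=[N:8][C@H:2]1C`, and how high is the barrier?

Tutor: Let us start with the bonds. Two bonds have to form, C2-C5 and N7-N4. Read around the product and you meet C5, N4, N7, N8 and C2, so a ring of five atoms closes. Nothing in the drawing breaks outright. C2-N8 drops to a single bond, and C5-N4 goes from triple in the reactant to double in the product. Now look at what sits on these atoms. C2 carries a methyl group and a hydrogen, and C5 carries a methoxymethyl group. N4 and N7 carry no group at all. On the left, N8 has a formal positive charge and N7 a formal negative one, while the product is drawn with no formal charges.

The step drawn here, read from left to right, is a 1,3-dipolar cycloaddition of a diazo compound to a nitrile. Partner A is `C[CH:2]=[N+:8]=[N-:7]`, which bears C2, N7 and N8, and partner B is `COC[C:5]#[N:4]`, which bears N4 and C5.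

That leaves several open questions. How far have the new bonds come at the transition state? Does the path stop anywhere on the way? Which pairing of frontier orbitals lies closer? What does it cost to bend each partner into shape? And where does the step end?

Take the geometry of the transition state. The optimised structure has lengths of 2.01 Å for C2-C5 and 2.37 Å for N7-N4 at the transition state. Next along the path come a C2-C5 distance of 1.50 Å at the product end of the path and an N7-N4 distance of 1.46 Å.

Distances alone leave open how much bonding is present. Bond orders are Wiberg bond orders in the IAO basis, at B3LYP-D3(BJ)/def2-SVP. The transition state has C2-C5 with a bond order of 0.42 at the transition state and N7-N4 with a bond order of 0.25. Of the bonds already present, it holds C2-N8 with a bond order of 1.19, C5-N4 with a bond order of 2.50 and N8-N7 with a bond order of 2.37. How much of the journey does that represent? C2-C5 has made 42% of its change in bond order, and N7-N4 has made 25% of its change in bond order. The two forming bonds have made 33% of their change in bond order on average, and this is an early transition state.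

Does the path stop anywhere on the way? The path has a single stage. The structure has a single imaginary frequency of 429i cm-1, and of the stretching of the two forming bonds in the imaginary mode, C2-C5 makes up 81%.

Now for the height you asked about. The level is ωB97M-V/def2-TZVP//B3LYP-D3(BJ)/def2-SVP in the gas phase and the energies are given in electronic energy, unless something else is named; a barrier is counted from the separated molecules. The calculation gives a 15.4 kcal/mol barrier in electronic energy above the separated molecules at ωB97M-V/def2-TZVP//B3LYP-D3(BJ)/def2-SVP in the gas phase.

Which pairing of frontier orbitals lies closer? Between the two partners, the gap from the HOMO of partner A to the LUMO of partner B at B3LYP-D3(BJ)/def2-SVP, 5.8 eV, is smaller than the gap from the HOMO of partner B to the LUMO of partner A at B3LYP-D3(BJ)/def2-SVP, 6.8 eV.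

And what does bending each partner into shape cost, set against what the contact between them returns? The 19.1 kcal/mol of electronic energy to distort partner A, the 12.9 kcal/mol of electronic energy to distort partner B and the electronic interaction energy of -20.4 kcal/mol between them add up to the barrier of 11.6 kcal/mol in electronic energy above the separated molecules at B3LYP-D3(BJ)/def2-SVP in the gas phase.

Finally, where does the step end? Past the transition state the ring is closed, and the step ends with a reaction energy of -19.6 kcal/mol in electronic energy between the separate, relaxed molecules of the two sides at ωB97M-V/def2-TZVP//B3LYP-D3(BJ)/def2-SVP in the gas phase.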